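In `C[CH:7](C)[CH:2](O)[C:8](N)=O>>C[C:7](C)=[CH:2]O.N[CH:8]=O`, C8-H7 forms, while C7-H7 and C2-C8 break. The steps of one class all share one pattern of changing bonds between the same elements; in this step a carbon-hydrogen bond forms, a carbon-carbon bond breaks, a carbon-hydrogen bond breaks and a carbon-carbon single bond becomes a double bond; the members are steps that start from one molecule, taken from two public data sets and computed anew. In the steps of one class the same bonds change and the same ones share an atom; the members have at most 10 non-hydrogen atoms. The reactant `C[CH:7](C)[CH:2](O)[C:8](N)=O` is a primary amide with a hydroxyl group and an isopropyl group on the carbon next to its carbonyl group. C2 is that carbon: it bears the hydroxyl group and one hydrogen, and it is bonded to both C7 and C8. C8 is the carbonyl carbon, with its oxygen and an amino group. C7 is the central carbon of the isopropyl group, with two methyl groups and H7. In the same step C2-C7 rises to a double bond. At the saddle point C2, C7, C8 and H7 form a ring of four atoms. One product is the enol `C[C:7](C)=[CH:2]O`, whose new double bond joins C7, now bearing only its two methyl groups, to C2. The other is formamide `N[CH:8]=O`, in which C8 bears the former H7 where it bore C2. In this class one molecule passes through the saddle point; level, geometries and harmonic frequencies: B3LYP-D3(BJ)/def2-SVP, gas phase; both barriers count from the minimum at the reactant end of the path. At absolute zero the vibrations still hold energy, the zero-point energy; its change up to the saddle point corrects the electronic barrier. This step has an electronic barrier of 97.2 kcal/mol; with zero-point energy it stands at 92.7 kcal/mol: a correction of -4.5 kcal/mol. 270 steps counted for the class: a median correction of -3.7 kcal/mol, four in five between -5.7 kcal/mol and -2.9 kcal/mol; this step's correction lies inside that range. For a further step of the class: its electronic barrier less 3.7 kcal/mol, margin 2.0 kcal/mol: enough in at least four of five counted steps. For this step the median correction gives 93.5 kcal/mol, the computed barrier 92.7 kcal/mol: a gap of 0.8 kcal/mol, inside the margin.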